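What can be known before any calculation? The forecaster could see the structures, the bonds that change, the level and the medium; it could see no energy, no distance and no bond order. The step as drawn is `[H]/[N:6]=[C:5](/C[NH:2][CH3:1])C(N)O>>NC(O)[CH:5](C[N:2]=[CH2:1])[NH2:6]`. H2 has to leave N2 and land on C5, and H1 has to leave C1 and land on N6. So two bonds form, C5-H2 and N6-H1, and two break, N2-H2 and C1-H1; C1-N2 rises to a double bond and C5-N6 drops to a single bond.

The forecaster reasoned that H2 would have to pass between atoms held close together with poor orbital alignment, because only one methylene carbon would separate N2 from C5. The forecaster mistook the methyl group, whose hydrogens are α to the amine nitrogen N2, for an unactivated one, and so thought that its carbon-hydrogen bond would break reluctantly. The forecaster judged that these two costs would set the size of the barrier. The forecaster argued that the step would trade one imine and one amine for another imine and amine, so the reaction should be close to thermoneutral. The transition state should then sit midway between the two ends. The stretched N2-H2 bond was thought to mark that midpoint. The forming N6-H1 bond should be somewhat longer than N2-H2, since H1 would still be held mostly by C1.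

How high is the climb? Any height needs a stated footing: barriers are counted from the minimum at the reactant end of the path; unless something else is named they are given in electronic energy, in the gas phase, at ωB97M-V/def2-TZVP//B3LYP-D3(BJ)/def2-SVP. For this step the calculation gives a barrier in electronic energy above the minimum at the reactant end of the path at ωB97M-V/def2-TZVP//B3LYP-D3(BJ)/def2-SVP in the gas phase that comes to 69.6 kcal/mol. The blind forecast of 62.0 kcal/mol for the barrier in electronic energy above the minimum at the reactant end of the path at ωB97M-V/def2-TZVP//B3LYP-D3(BJ)/def2-SVP in the gas phase lies 7.6 kcal/mol under the calculated value. What separates the two ends of the path? The calculation has a reaction energy of -0.9 kcal/mol in electronic energy between the minima at the two ends of the path at ωB97M-V/def2-TZVP//B3LYP-D3(BJ)/def2-SVP in the gas phase.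

Where do the hydrogens stand at the saddle point? The bond that H2 leaves begins with an N2-H2 distance of 1.02 Å at the reactant end of the path. The optimised structure then has an N2-H2 distance of 1.18 Å at the transition state. The forecast of 1.30 Å for N2-H2 is 0.12 Å longer than the calculated value. For the bond that H1 makes, the computed geometry has an N6-H1 distance of 1.03 Å, and next comes an N6-H1 distance of 1.02 Å at the product end of the path. The blind forecast of 1.38 Å for N6-H1 at the transition state is 0.35 Å longer than the calculated value. What of the two bonds to carbon? The saddle point has a C5-H2 distance of 1.70 Å, and the path ends with a C5-H2 distance of 1.11 Å at the product end of the path. The path opens with a C1-H1 distance of 1.11 Å at the reactant end of the path and then reaches a C1-H1 distance of 2.34 Å at the transition state.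

Which motion carries the system across? The computed saddle point has a single imaginary frequency of 1170i cm-1. C5-H2 makes up 68% of the stretching of the four forming and breaking bonds in the imaginary mode, and N2-H2 makes up 32% of the stretching of the four forming and breaking bonds in the imaginary mode. What does the path look like? The path runs in two stages through a single transition state, with no minimum between them. Along the path N6-H1 and C1-H1 change together, and along the path N2-H2 and C5-H2 change together.

Distances need a second measure beside them: by bond order is meant the Wiberg bond order in the IAO basis, by charge the IAO charge, at B3LYP-D3(BJ)/def2-SVP. What do the atoms at the new bond to H2 carry? The reactant end has C5 with a charge of 0.13 e at the reactant end of the path, and the saddle point has C5 with a charge of -0.04 e at the transition state. At the atom H2 leaves, the path opens with N2 with a charge of -0.39 e at the reactant end of the path and then reaches N2 with a charge of -0.22 e at the transition state.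

How far has each bond come? The bond order of N6-H1 at the transition state, 0.89, is larger than that of C5-H2, 0.25, and the bond order of N2-H2 at the transition state, 0.62, is larger than that of C1-H1, 0.03. N6-H1 has covered 97% of the way to its product bond order at the transition state, and C1-H1 has covered 97% of the way to its product bond order. C5-H2 has covered 27% of the way to its product bond order, and N2-H2 has covered 31% of the way to its product bond order. The four forming and breaking bonds have made 63% of their change in bond order on average. The blind forecast that the transition state would be central does not hold: the saddle point is late.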